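Bonds to make and bonds to break, by atom label, come straight off the drawing: `CC(=O)[N-:9][N+:1](C)=[CH2:4].CO/[CH:5]=[CH:7]/C>>CO[C@@H:5]1[CH2:4][N:1](C)[N:9](C(C)=O)[C@H:7]1C`. The step drawn here, read from left to right, is a 1,3-dipolar cycloaddition of an azomethine imine to an alkene.

Two bonds have to be made: C4-C5 and N9-C7. No bond breaks outright. C4-N1 drops to a single bond, and C5-C7 drops to a single bond.

The azomethine imine `[CH2:4]=[N+:1](C)[N-:9]C(C)=O` is built on an open chain of three atoms: C4, N1 and N9. C4 is a bare methylene end, double-bonded to N1. N1 carries a methyl group and the formal positive charge. N9 carries the formal negative charge and an acetyl group, and it has no hydrogen.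

The alkene `C/[CH:7]=[CH:5]/OC` has C5 and C7 as its two double-bonded carbons, each with one hydrogen. C5 bears a methoxy group, C7 bears a methyl group, and these two groups stand trans across the double bond as drawn. Neither alkene carbon has a formal charge.

The two ends of the chain each take one alkene carbon: C4 goes to the methoxy-bearing C5, and N9 goes to the methyl-bearing C7. The middle nitrogen, N1, makes no new bond.

The product `CO[C@@H:5]1[CH2:4][N:1](C)[N:9](C(C)=O)[C@H:7]1C` is a single neutral molecule with a new five-membered ring of three carbons and two adjacent nitrogens, and the two formal charges are gone. C4 is now a ring methylene. C5 bears its methoxy group and one hydrogen, C7 its methyl group and one hydrogen, and both are stereocentres as drawn. N1 bears its methyl group and N9 its acetyl group.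

Gas phase, electronic energies, barriers from the separated molecules; the geometries come from B3LYP-D3(BJ)/def2-SVP. The transition state computed for this step is the endo one. Endo and exo go by the alkene's methyl group here, and not by its ether group. This step's barrier reads 19.6 kcal/mol at M06-2X/def2-TZVP and 18.9 kcal/mol at ωB97M-V/def2-TZVP, a move by -0.7 kcal/mol. In its class, 95 steps computed alike, the same change comes to -0.2 kcal/mol in the median and to between -0.7 kcal/mol and +0.1 kcal/mol in eight of ten: this step lies at the lower edge of that span. The class's median move, -0.2 kcal/mol, is small: what counts on a next step of this class computed alike is the allowance: the barrier at M06-2X/def2-TZVP with the median added came within 0.5 kcal/mol of the barrier at ωB97M-V/def2-TZVP in eight of ten or more of these steps. For this step too the sum came within the allowance: 19.4 kcal/mol, 0.5 kcal/mol from its barrier at ωB97M-V/def2-TZVP; without the median added the miss is 0.7 kcal/mol; this step is itself among the 95 steps counted.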